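Start with the two partners as drawn. In `C[C:4]#[CH:6]` the alkyne carbon C4 carries a methyl group, and its neighbour C6 carries a hydrogen. In `Brc1ccc([S:7][OH:8])cc1` the sulfur S7 is bonded to a benzene ring with bromine opposite the sulfur, and also to O8, which carries H8. Across the arrow, the whole step reads `C[C:4]#[CH:6].Brc1ccc([S:7][OH:8])cc1>>C[C:4](=[CH2:6])[S@@:7](c1ccc(Br)cc1)=[O:8]`.

The step drawn here, read from left to right, is a syn addition of a sulfenic acid to an alkyne over five centres, giving the vinyl sulfoxide.

What must change? C6-H8 forms, C4-S7 forms, and O8-H8 breaks. C6-C4 is drawn triple on the left and double on the right, and S7-O8 goes from single to double.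

Now, how high is the barrier of this step? Does that phrase name a single number? And what happens to the number when you change the kind of energy or the standard state?

Fix your ground first: what follows is electronic energy at ωB97M-V/def2-TZVP on geometries from B3LYP-D3(BJ)/def2-SVP in the gas phase, with each barrier counted from the separated molecules, wherever nothing else is named. The calculation gives the step a barrier that comes to 13.1 kcal/mol in electronic energy above the separated molecules at ωB97M-V/def2-TZVP//B3LYP-D3(BJ)/def2-SVP in the gas phase.

Now bring in the vibrations, one term at a time. What about the zero-point term? With it you read a barrier that comes to 11.5 kcal/mol in electronic energy with zero-point energy above the separated molecules at ωB97M-V/def2-TZVP//B3LYP-D3(BJ)/def2-SVP in the gas phase. And the thermal terms? Enthalpy brings a barrier that comes to 10.8 kcal/mol in enthalpy above the separated molecules at ωB97M-V/def2-TZVP//B3LYP-D3(BJ)/def2-SVP in the gas phase. Passing to free energy, you reach a barrier that comes to 23.0 kcal/mol in free energy (harmonic, 1 atm) above the separated molecules at ωB97M-V/def2-TZVP//B3LYP-D3(BJ)/def2-SVP in the gas phase. Seen as a shift, at B3LYP-D3(BJ)/def2-SVP in the gas phase, free energy (harmonic, 1 atm) in place of electronic energy raises the barrier, counted from the separated molecules, by 9.9 kcal/mol.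

What about the soft vibrations? The treatment of low modes after Grimme gives each vibration an entropy between that of a harmonic oscillator and that of a free rotor, the closer to the rotor the softer the vibration, and it keeps zero-point energy and enthalpy harmonic. With that treatment you arrive at a barrier that comes to 23.5 kcal/mol in free energy (low modes after Grimme, 1 atm) above the separated molecules at ωB97M-V/def2-TZVP//B3LYP-D3(BJ)/def2-SVP in the gas phase.

Next, switch the standard state. The harmonic treatment then shows a barrier that comes to 21.1 kcal/mol in free energy (harmonic, 1 M) above the separated molecules at ωB97M-V/def2-TZVP//B3LYP-D3(BJ)/def2-SVP in the gas phase. The low-mode treatment shows a barrier that comes to 21.6 kcal/mol in free energy (low modes after Grimme, 1 M) above the separated molecules at ωB97M-V/def2-TZVP//B3LYP-D3(BJ)/def2-SVP in the gas phase. As a shift, at B3LYP-D3(BJ)/def2-SVP in the gas phase, free energy (low modes after Grimme, 1 M) in place of electronic energy raises the barrier, counted from the separated molecules, by 8.5 kcal/mol.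

Where does the step lead? The calculation shows a -14.1 kcal/mol reaction energy in electronic energy between the minima at the two ends of the path at B3LYP-D3(BJ)/def2-SVP in the gas phase. The step also carries a -20.8 kcal/mol reaction energy in electronic energy between the minima at the two ends of the path at ωB97M-V/def2-TZVP//B3LYP-D3(BJ)/def2-SVP in the gas phase.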